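What sits on the reacting atoms in `C/[N:6]=[CH:3]/[C:2](C(F)F)=[C:8](/C)[CH3:5]>>C[NH:6]/[CH:3]=[C:2](/C(F)F)[C:8](C)=[CH2:5]`? N6 carries a methyl group, and C3 carries one hydrogen. C2 bears the difluoromethyl group. C8 bears two methyl groups, and C5 is the carbon of the one that holds H5. As drawn, C5-H5 breaks and H5-N6 forms, while C5-C8 and C2-C3 rise to double bonds and C8-C2 and C3-N6 drop to single bonds.

The step drawn here, read from left to right, is a [1,5] sigmatropic shift of hydrogen from a methyl group, cis to the imine carbon and facing the lone pair of nitrogen, to the nitrogen of a 1-azadiene, giving a dienamine.

What should such a step cost? The forecaster reasoned that the strong methyl carbon-hydrogen bond would have to stretch considerably in a tight cyclic transition structure. The forming nitrogen-hydrogen bond should ease the climb a little, and the difluoromethyl group should add a small penalty. The forecaster judged that turning an imine into an enamine would cost energy. Trading the tetrasubstituted alkene for a terminal methylene should cost energy as well, and the longer conjugation should repay part of it. The forecaster concluded that the product would lie above the reactant.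

Testing any of this requires a stated convention, and a sceptic asks for it before any number: what follows is electronic energy at ωB97M-V/def2-TZVP on geometries from B3LYP-D3(BJ)/def2-SVP in the gas phase, with each barrier counted from the reactant at its lowest located minimum, wherever nothing else is named.

How high, then, is the climb? The calculation finds a barrier that comes to 29.0 kcal/mol above the reactant at its lowest located minimum, in electronic energy at ωB97M-V/def2-TZVP//B3LYP-D3(BJ)/def2-SVP in the gas phase. The blind forecast of 36.0 kcal/mol for the barrier in electronic energy above the reactant at its lowest located minimum at ωB97M-V/def2-TZVP//B3LYP-D3(BJ)/def2-SVP in the gas phase was 7.0 kcal/mol too high.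

That figure is a bare electronic energy, so what happens when other terms enter? Zero-point energy is the vibrational energy that a molecule keeps even at absolute zero. Including it yields a barrier that comes to 26.1 kcal/mol above the reactant at its lowest located minimum, in electronic energy with zero-point energy at ωB97M-V/def2-TZVP//B3LYP-D3(BJ)/def2-SVP in the gas phase. Enthalpy is the next kind to ask about, and here the climb appears as a barrier that comes to 25.5 kcal/mol above the reactant at its lowest located minimum, in enthalpy at ωB97M-V/def2-TZVP//B3LYP-D3(BJ)/def2-SVP in the gas phase. What of free energy? The harmonic treatment brings a barrier that comes to 27.2 kcal/mol above the reactant at its lowest located minimum, in free energy (harmonic, 1 atm) at ωB97M-V/def2-TZVP//B3LYP-D3(BJ)/def2-SVP in the gas phase. And if the low modes get their own treatment? The answer is a barrier that comes to 26.9 kcal/mol above the reactant at its lowest located minimum, in free energy (low modes after Grimme, 1 atm) at ωB97M-V/def2-TZVP//B3LYP-D3(BJ)/def2-SVP in the gas phase. The standard state is one more choice to check, and for the harmonic treatment it comes with a barrier that comes to 27.2 kcal/mol above the reactant at its lowest located minimum, in free energy (harmonic, 1 M) at ωB97M-V/def2-TZVP//B3LYP-D3(BJ)/def2-SVP in the gas phase. With the low modes handled as before, the same choice brings a barrier that comes to 26.9 kcal/mol above the reactant at its lowest located minimum, in free energy (low modes after Grimme, 1 M) at ωB97M-V/def2-TZVP//B3LYP-D3(BJ)/def2-SVP in the gas phase.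

Where does the count begin? Back in electronic energy, a second starting point gives a barrier that comes to 27.2 kcal/mol above the minimum at the reactant end of the path, in electronic energy at ωB97M-V/def2-TZVP//B3LYP-D3(BJ)/def2-SVP in the gas phase.

Where does the step lead? The step has a reaction energy that comes to 1.5 kcal/mol between the reactant and the product, each at its lowest located minimum, in electronic energy at ωB97M-V/def2-TZVP//B3LYP-D3(BJ)/def2-SVP in the gas phase. The blind forecast of 4.0 kcal/mol for the reaction energy in electronic energy between the reactant and the product, each at its lowest located minimum at ωB97M-V/def2-TZVP//B3LYP-D3(BJ)/def2-SVP in the gas phase was 2.5 kcal/mol too high. The path has a reaction energy that comes to 0.9 kcal/mol between the minima at the two ends of the path, in electronic energy at ωB97M-V/def2-TZVP//B3LYP-D3(BJ)/def2-SVP in the gas phase. The other level has a reaction energy that comes to -0.6 kcal/mol between the minima at the two ends of the path, in electronic energy at B3LYP-D3(BJ)/def2-SVP in the gas phase.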